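What do the drawn structures show? In `CC(=O)[C:1]#[N+:7][O-:2]` the carbon C1 carries an acetyl group and is joined to N7, which bears a formal positive charge; O2 on N7 bears the negative one. In `CCC[CH:8]=[CH2:5]` the end carbon C5 is a methylene group, and C8 carries a propyl chain. The product `CCC[C@H:8]1[O:2][N:7]=[C:1](C(C)=O)[CH2:5]1` is a ring of five atoms. C1-C5 forms and O2-C8 forms, so the propyl chain ends up on the ring carbon next to oxygen.

How high should the climb be? The forecaster reasoned that the acetyl group pulls electrons from C1 and makes the nitrile oxide a readier partner for a plain alkyl alkene. It thought that the propyl chain on C8 would cost something at the oxygen end, and it expected that cost to stay small.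

How much energy should be released? The forecaster argued that two pi bonds are traded for two sigma bonds and that the charge separation of the dipole is relieved. It expected a strongly negative reaction energy, and it judged that conjugation with the ketone on both sides would temper it.

A convention comes before any energy: the level is ωB97M-V/def2-TZVP//B3LYP-D3(BJ)/def2-SVP in the gas phase and the energies are given in electronic energy, unless something else is named; a barrier is counted from the separated molecules. For the saddle point, whose reacting atoms form a ring of five atoms, the calculation finds a 9.1 kcal/mol barrier in electronic energy above the separated molecules at ωB97M-V/def2-TZVP//B3LYP-D3(BJ)/def2-SVP in the gas phase. On the height of that climb: the blind forecast of 14.0 kcal/mol for the barrier in electronic energy above the separated molecules at ωB97M-V/def2-TZVP//B3LYP-D3(BJ)/def2-SVP in the gas phase lies 4.9 kcal/mol over the calculated value. The product side comes out with a -56.9 kcal/mol reaction energy in electronic energy between the separate, relaxed molecules of the two sides at ωB97M-V/def2-TZVP//B3LYP-D3(BJ)/def2-SVP in the gas phase. The blind forecast of -46.0 kcal/mol for the reaction energy in electronic energy between the separate, relaxed molecules of the two sides at ωB97M-V/def2-TZVP//B3LYP-D3(BJ)/def2-SVP in the gas phase lies 10.9 kcal/mol over the calculated value.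

What does the kind of energy do to this number? Zero-point energy is the vibrational energy that a molecule keeps even in its lowest state. As for that correction, going from electronic energy to electronic energy with zero-point energy at B3LYP-D3(BJ)/def2-SVP in the gas phase moves the barrier, counted from the separated molecules, by 0.7 kcal/mol, which counts as about the same. For the enthalpy, going from electronic energy to enthalpy at B3LYP-D3(BJ)/def2-SVP in the gas phase moves the barrier, counted from the separated molecules, by 0.3 kcal/mol, which counts as about the same.

The free energy is the next kind. Here the same saddle point stands for a 21.8 kcal/mol barrier in free energy (harmonic, 1 atm) above the separated molecules at ωB97M-V/def2-TZVP//B3LYP-D3(BJ)/def2-SVP in the gas phase. With the other treatment of the low modes it is a 22.8 kcal/mol barrier in free energy (low modes after Grimme, 1 atm) above the separated molecules at ωB97M-V/def2-TZVP//B3LYP-D3(BJ)/def2-SVP in the gas phase. At the other standard state the harmonic value becomes a 19.9 kcal/mol barrier in free energy (harmonic, 1 M) above the separated molecules at ωB97M-V/def2-TZVP//B3LYP-D3(BJ)/def2-SVP in the gas phase.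

From where else can the count start? The two partners form a complex on their way, and from there the optimised structures yield a 12.7 kcal/mol barrier in electronic energy above the complex of the two partners at ωB97M-V/def2-TZVP//B3LYP-D3(BJ)/def2-SVP in the gas phase. In free energy this second zero gives a 15.3 kcal/mol barrier in free energy (harmonic, 1 atm) above the complex of the two partners at ωB97M-V/def2-TZVP//B3LYP-D3(BJ)/def2-SVP in the gas phase.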